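`C/[N+:2]([O-:1])=[CH:9]/c1ccc(Cl)cc1.C1CC1[C:7]#[CH:5]`

Two bonds have to be made in this step, C9-C5 and O1-C7, in the reaction `C/[N+:2]([O-:1])=[CH:9]/c1ccc(Cl)cc1.C1CC1[C:7]#[CH:5]>>C[N:2]1[O:1][C:7](C2CC2)=[CH:5][C@H:9]1c1ccc(Cl)cc1`. The step drawn here, read from left to right, is a 1,3-dipolar cycloaddition of a nitrone to an alkyne.

In the nitrone, N2 carries a methyl group, O1 and, through a double bond, C9; N2 bears the formal positive charge and O1 the formal negative charge. C9 holds a hydrogen and a para-chlorophenyl group. In the alkyne, C5 and C7 are the two ends of a triple bond: C5 carries a hydrogen, and C7 carries a cyclopropyl group, a three-membered ring. Besides the two new bonds, the drawing asks for changes in bonds that stay: C9-N2 drops to a single bond, and C5-C7 is drawn double on the product side. N2-O1 is drawn single on both sides. The new ring has five atoms as drawn: N2, O1, C7, C5 and C9. Both formal charges are gone from it, C9 is a stereocentre, and the cyclopropyl group stands on C7, which is bonded to O1.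

Two conventions apply to what comes next. Unless the sentence names something else, read every energy as electronic energy at B3LYP-D3(BJ)/def2-SVP in the gas phase and every barrier as measured from the complex of the two partners. The bond orders are of Wiberg's kind, in the IAO basis.

The path of this step can now be followed from the reactant end. Along the path the bonds change in one stage. Where on that path does the transition state lie? 40% of the stretch of the path in which the bonds change lies before the transition state. And how far have the bond changes come there? Judged by how far the bond changes have come at the transition state, 32% on average (under 40% early, over 60% late), the transition state is early; the per cent of the stretch says where it lies on the way, which is another measure. The atoms to look at are C9 and C5 on one side of the new ring and O1 and C7 on the other. 40% into the stretch of the path in which the bonds change, the electronic energy at B3LYP-D3(BJ)/def2-SVP in the gas phase stands at 20.9 kcal/mol above the complex of the two partners; C9-C5 is 2.17 Å long (bond order 0.35), O1-C7 is 2.12 Å long (0.30). How high is the barrier? The calculation gives a barrier of 20.9 kcal/mol at B3LYP-D3(BJ)/def2-SVP in the gas phase, in electronic energy, above the complex of the two partners, and beside it stands a barrier of 22.8 kcal/mol at ωB97M-V/def2-TZVP//B3LYP-D3(BJ)/def2-SVP in the gas phase, in electronic energy, above the complex of the two partners.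

Next, the atoms to read are again C9 with C5 and O1 with C7. 96% into the stretch of the path in which the bonds change, the electronic energy at B3LYP-D3(BJ)/def2-SVP in the gas phase stands at 21.6 kcal/mol below the complex of the two partners; C9-C5 is 1.58 Å long (bond order 0.95), O1-C7 is 1.49 Å long (0.93). At 96% of that stretch the path is not yet at its end: the energy there lies 12.6 kcal/mol above the minimum at the product end of the path. The step comes out with a reaction energy of -34.2 kcal/mol at B3LYP-D3(BJ)/def2-SVP in the gas phase, in electronic energy, between the minima at the two ends of the path.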